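What could the forecaster see? The structures, the bonds that change, the level and the medium; of the calculation, no number at all. So let us put on the board what it had in front of it: `C[C:9](=[O:4])/[CH:5]=[C:2](/CC#N)[CH3:6]>>C/[C:9]([OH:4])=[CH:5]/[C:2](CC#N)=[CH2:6]`.

We read it from left to right. C9 carries O4 as a carbonyl group and also a methyl group. C5 joins C9 to C2, and C2 bears the cyanomethyl group and the methyl carbon C6, which holds H6. H6-C6 breaks and H6-O4 forms. C9-O4 drops to a single bond, C2-C5 drops to a single bond, C5-C9 rises to a double bond and C6-C2 rises to a double bond. As drawn, from left to right, this step is a [1,5] sigmatropic shift of hydrogen from a methyl group, cis to the carbonyl group, to the oxygen of an enone or enal, giving a dienol.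

Now we follow the thinking from the structures alone. The forecaster mistook the C6 methyl group, which is in fact allylic, for an unactivated one, and so reasoned that stretching a carbon-hydrogen bond there would be costly. It thought that the cyanomethyl group would do little to help H6 leave. The forecaster judged that the dienol would lie above the conjugated enone. It reasoned that the transition state should therefore resemble the product. The carbon-hydrogen bond should be well broken there, and the oxygen-hydrogen bond should be nearly formed. The forecaster inferred a figure for the barrier and a length for each of the two bonds to H6, and it concluded that the transition state would be late.

Let us turn to the calculation and look at the hydrogen in transit. The saddle point we are after has a single imaginary frequency of 1741i cm-1. Of the stretching of the two forming and breaking bonds in the imaginary mode, H6-O4 makes up 53%. We take the carbon side of H6 next. H6 starts on C6 with an H6-C6 distance of 1.10 Å at the reactant end of the path. That bond then reaches an H6-C6 distance of 1.40 Å at the transition state, and the forecast of 1.40 Å for H6-C6 turned out exactly right, which counts as a hit. Now the oxygen side, where the optimised structure has an H6-O4 distance of 1.23 Å. The forecast of 1.22 Å for H6-O4 turned out 0.01 Å too short, which counts as a hit. In the dienol we find an H6-O4 distance of 0.97 Å at the product end of the path.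

How high is the climb to that saddle point? Unless the sentence names something else, read every energy as electronic energy at PBE0-D3(BJ)/def2-TZVP on geometries from B3LYP-D3(BJ)/def2-SVP in the gas phase and every barrier as measured from the minimum at the reactant end of the path. Level after level on the same structures (the saddle point and the minima on both sides, from B3LYP-D3(BJ)/def2-SVP), the barrier in electronic energy above the minimum at the reactant end of the path in the gas phase reads 27.6 kcal/mol at B3LYP-D3(BJ)/def2-SVP, 31.3 kcal/mol at B3LYP-D3(BJ)/6-31G(d), 31.1 kcal/mol at ωB97X-D/6-311+G(d,p), 29.7 kcal/mol at ωB97X-D/def2-SVP and 26.5 kcal/mol at PBE0-D3(BJ)/def2-TZVP. The blind forecast of 42.0 kcal/mol for the barrier in electronic energy above the minimum at the reactant end of the path at PBE0-D3(BJ)/def2-TZVP//B3LYP-D3(BJ)/def2-SVP in the gas phase turned out 15.5 kcal/mol too high. That leaves the end of the step, with a reaction energy that comes to 9.7 kcal/mol in electronic energy between the minima at the two ends of the path at PBE0-D3(BJ)/def2-TZVP//B3LYP-D3(BJ)/def2-SVP in the gas phase.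

What does a surrounding medium do? At B3LYP-D3(BJ)/def2-SVP, in electronic energy, the SMD (solvation model based on density) continuum model of acetonitrile in place of the gas phase raises the barrier, counted from the reactant at its lowest located minimum, by 1.3 kcal/mol. At B3LYP-D3(BJ)/def2-SVP, in electronic energy, the SMD (solvation model based on density) continuum model of toluene in place of the gas phase moves the barrier, counted from the reactant at its lowest located minimum, by 0.6 kcal/mol: the two values count as about the same.

Back to the saddle point, and to how far each bond has come. The bond orders are of Wiberg's kind, in the IAO basis and the charges are IAO charges, at B3LYP-D3(BJ)/def2-SVP. The two bonds to H6 stand at a bond order of 0.43 for H6-C6 at the transition state and a bond order of 0.43 for H6-O4. Among the heavy atoms we read a bond order of 1.36 for C6-C2 and a bond order of 1.34 for C5-C9. The other pair comes to a bond order of 1.41 for C2-C5 and a bond order of 1.42 for C9-O4. The charges we take atom by atom. H6 carries a charge of 0.17 e on H6 at the reactant end of the path, then a charge of 0.27 e on H6 at the transition state. O4 has a charge of -0.42 e on O4 at the reactant end of the path, then a charge of -0.42 e on O4 at the transition state.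

What shape does the whole path have? Along the path the bonds change in one stage. At the transition state, H6-C6 and H6-O4 are about equally far along. H6-C6 has made 56% of its change in bond order at the transition state, and H6-O4 has made 52% of its change in bond order. On average the two forming and breaking bonds stand at 54% of their change in bond order; the blind forecast that the transition state would be late does not hold: the saddle point is central.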